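`CCOC(=O)[C:7]1=[C:10](F)[C:8](=[O:6])[C:5](=[O:3])[O:4]1`

O4-C5 and C5-C8 are the bonds that break in `CCOC(=O)[C:7]1=[C:10](F)[C:8](=[O:6])[C:5](=[O:3])[O:4]1>>CCOC(=O)[C:7]([C:10](F)=[C:8]=[O:6])=[O:4].[C-:5]#[O+:3]`. Both sit on C5. I look at the ring of the reactant. It has five members. C7 bears the ester group and C10 bears the fluorine. C5 holds O3 and is tied into the ring through O4 and C8. With both bonds broken, C5 departs with O3 as carbon monoxide, and C5-O3 rises to a triple bond. Now the open chain. O4-C7 rises to a double bond. C10-C7 drops to a single bond. C8-C10 rises to a double bond. That leaves a ketene end at C8 and a ketone carbon at C7.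

The step drawn here, read from left to right, is a loss of carbon monoxide from a furan-2,3-dione to an alpha-oxoketene.

How high is the saddle point on the way there? What does that height become when I change the kind of energy? What does it become when I keep the structures and change the level? I fix my reference now. Unless the sentence names something else, read every energy as electronic energy at ωB97M-V/def2-TZVP on geometries from B3LYP-D3(BJ)/def2-SVP in the gas phase and every barrier as measured from the reactant at its lowest located minimum.

The calculation finds a barrier of 31.1 kcal/mol in electronic energy above the reactant at its lowest located minimum at ωB97M-V/def2-TZVP//B3LYP-D3(BJ)/def2-SVP in the gas phase. That is my starting point. I add terms one at a time. Zero-point energy goes in now, and I stand at a barrier of 28.0 kcal/mol in electronic energy with zero-point energy above the reactant at its lowest located minimum at ωB97M-V/def2-TZVP//B3LYP-D3(BJ)/def2-SVP in the gas phase. Enthalpy is the next kind, with a barrier of 28.9 kcal/mol in enthalpy above the reactant at its lowest located minimum at ωB97M-V/def2-TZVP//B3LYP-D3(BJ)/def2-SVP in the gas phase. Free energy comes next, with a barrier of 26.3 kcal/mol in free energy (harmonic, 1 atm) above the reactant at its lowest located minimum at ωB97M-V/def2-TZVP//B3LYP-D3(BJ)/def2-SVP in the gas phase. The low modes get their own treatment now, and that leaves a barrier of 26.9 kcal/mol in free energy (low modes after Grimme, 1 atm) above the reactant at its lowest located minimum at ωB97M-V/def2-TZVP//B3LYP-D3(BJ)/def2-SVP in the gas phase. The standard state of a free energy names the pressure or concentration to which each species is referred, and for dissolved species that is a fixed molar concentration. On the molar state the harmonic free energy shows a barrier of 26.3 kcal/mol in free energy (harmonic, 1 M) above the reactant at its lowest located minimum at ωB97M-V/def2-TZVP//B3LYP-D3(BJ)/def2-SVP in the gas phase. The low-mode treatment on the same state shows a barrier of 26.9 kcal/mol in free energy (low modes after Grimme, 1 M) above the reactant at its lowest located minimum at ωB97M-V/def2-TZVP//B3LYP-D3(BJ)/def2-SVP in the gas phase.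

Now I go back to the bare electronic energy and swap the level. One set of structures, the saddle point and the minima on both sides as optimised at B3LYP-D3(BJ)/def2-SVP, gives a barrier in electronic energy above the reactant at its lowest located minimum in the gas phase of 32.2 kcal/mol at B3LYP-D3(BJ)/def2-SVP, 35.1 kcal/mol at M06-2X/6-31G(d), 39.8 kcal/mol at PBE0-D3(BJ)/def2-SVP, 33.0 kcal/mol at ωB97X-D/def2-TZVP and 31.1 kcal/mol at ωB97M-V/def2-TZVP. I take the shifts against the level of the geometry one by one. Set against B3LYP-D3(BJ)/def2-SVP, M06-2X/6-31G(d)//B3LYP-D3(BJ)/def2-SVP raises the barrier, counted from the reactant at its lowest located minimum, by 2.9 kcal/mol; both barriers are in electronic energy in the gas phase. Next, set against B3LYP-D3(BJ)/def2-SVP, PBE0-D3(BJ)/def2-SVP//B3LYP-D3(BJ)/def2-SVP raises the barrier, counted from the reactant at its lowest located minimum, by 7.6 kcal/mol; both barriers are in electronic energy in the gas phase. Then, set against B3LYP-D3(BJ)/def2-SVP, ωB97X-D/def2-TZVP//B3LYP-D3(BJ)/def2-SVP moves the barrier, counted from the reactant at its lowest located minimum, by 0.8 kcal/mol: the two values count as about the same; both barriers are in electronic energy in the gas phase.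

Where does the step lead? The step shows a 26.6 kcal/mol reaction energy in electronic energy between the minima at the two ends of the path at B3LYP-D3(BJ)/def2-SVP in the gas phase. The step also shows a 20.2 kcal/mol reaction energy in electronic energy between the minima at the two ends of the path at ωB97M-V/def2-TZVP//B3LYP-D3(BJ)/def2-SVP in the gas phase.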